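Notes to self on the bromonitrile oxide plus cis-pentene step, `Br[C:5]#[N+:6][O-:1].CC/[CH:9]=[CH:8]\C>>CC[C@H:9]1[C:5](Br)=[N:6][O:1][C@H:8]1C`.

Start with what the drawings show. In `Br[C:5]#[N+:6][O-:1]` the carbon C5 carries a bromine and is drawn with a triple bond to N6; N6 has a formal positive charge and O1, at the other end, a formal negative one. In `CC/[CH:9]=[CH:8]\C` the double bond C9-C8 has an ethyl group on C9 and a methyl group on C8, both on the same side of the double bond. The product `CC[C@H:9]1[C:5](Br)=[N:6][O:1][C@H:8]1C` has a five-membered ring holding one oxygen and one nitrogen.

Which bonds have to change to get there? C5-C9 forms and O1-C8 forms, so the bromine-bearing carbon ends up next to the ethyl-bearing carbon, and the oxygen next to the methyl-bearing one. C5-N6 drops to a double bond and C9-C8 drops to a single bond. The ethyl and methyl groups end up on neighbouring ring carbons, each a stereocentre. At the saddle point the reacting atoms form a ring of five atoms: O1, N6, C5, C9, C8.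

The saddle point and the minima on both sides were optimised at B3LYP-D3(BJ)/def2-SVP in the gas phase; every other level below is a single point on those geometries. Open questions: how high is the barrier at the level of the geometries, what does each of the other levels make of it, and what is the share of the dispersion term?

Convention for everything below: unless something else is named, an energy here is an electronic energy at B3LYP-D3(BJ)/def2-SVP in the gas phase, and a barrier is counted from the separated molecules.

For the climb to the saddle point, the optimisation level yields a 5.3 kcal/mol barrier in electronic energy above the separated molecules at B3LYP-D3(BJ)/def2-SVP in the gas phase. On the same geometries, the second entry is a 12.6 kcal/mol barrier in electronic energy above the separated molecules at B3LYP/def2-SVP//B3LYP-D3(BJ)/def2-SVP in the gas phase. The third entry is a 10.1 kcal/mol barrier in electronic energy above the separated molecules at B3LYP/6-31G(d)//B3LYP-D3(BJ)/def2-SVP in the gas phase. Next in the list, on the same geometries, comes a 9.0 kcal/mol barrier in electronic energy above the separated molecules at M06-2X/6-31G(d)//B3LYP-D3(BJ)/def2-SVP in the gas phase. The remaining one comes out as a 7.9 kcal/mol barrier in electronic energy above the separated molecules at PBE0-D3(BJ)/def2-TZVP//B3LYP-D3(BJ)/def2-SVP in the gas phase.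

Now the reaction energies, same order. At the level of the geometries, ring closure comes with a -52.6 kcal/mol reaction energy in electronic energy between the separate, relaxed molecules of the two sides at B3LYP-D3(BJ)/def2-SVP in the gas phase. Then there is a -44.3 kcal/mol reaction energy in electronic energy between the separate, relaxed molecules of the two sides at B3LYP/def2-SVP//B3LYP-D3(BJ)/def2-SVP in the gas phase. After that, a -50.1 kcal/mol reaction energy in electronic energy between the separate, relaxed molecules of the two sides at B3LYP/6-31G(d)//B3LYP-D3(BJ)/def2-SVP in the gas phase is what I have. The fourth entry is a -65.1 kcal/mol reaction energy in electronic energy between the separate, relaxed molecules of the two sides at M06-2X/6-31G(d)//B3LYP-D3(BJ)/def2-SVP in the gas phase, and the fifth is a -56.7 kcal/mol reaction energy in electronic energy between the separate, relaxed molecules of the two sides at PBE0-D3(BJ)/def2-TZVP//B3LYP-D3(BJ)/def2-SVP in the gas phase.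

Finally the shifts against the level of the geometries. On the dispersion question: at B3LYP-D3(BJ)/def2-SVP, in electronic energy, the D3(BJ) dispersion term lowers the barrier, counted from the separated molecules, by 7.3 kcal/mol. Next, in electronic energy in the gas phase, the change from B3LYP-D3(BJ)/def2-SVP to B3LYP/6-31G(d)//B3LYP-D3(BJ)/def2-SVP raises the barrier, counted from the separated molecules, by 4.8 kcal/mol. Then, in electronic energy in the gas phase, the change from B3LYP-D3(BJ)/def2-SVP to M06-2X/6-31G(d)//B3LYP-D3(BJ)/def2-SVP raises the barrier, counted from the separated molecules, by 3.6 kcal/mol. And to close the list, in electronic energy in the gas phase, the change from B3LYP-D3(BJ)/def2-SVP to PBE0-D3(BJ)/def2-TZVP//B3LYP-D3(BJ)/def2-SVP raises the barrier, counted from the separated molecules, by 2.6 kcal/mol.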